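I write the step down: `Cc1ccc([C:5](=O)[O:9]/[CH:6]=[N:7]/C)cc1>>Cc1ccc([C:5](=O)[N:7](C)[CH:6]=[O:9])cc1`. N7-C5 has to form and O9-C5 has to break. C5 is the carbonyl carbon. In the reactant it is joined to O9, to its carbonyl oxygen and to the benzene ring. O9 carries C6, C6 is double-bonded to N7, and N7 bears a methyl group. So the group on C5 moves from O9 over to N7. C6 stays bonded to both O9 and N7. C6-N7 drops to a single bond. C6-O9 rises to a double bond. The step drawn here, read from left to right, is a Mumm rearrangement.

Now I fix the structures. The saddle point and the minima on both sides were optimised at B3LYP-D3(BJ)/def2-SVP. Every other level I use is a single point on those geometries, and there are three of them. My questions are plain. How high is the barrier at the geometry's own level? What does each of the three other levels give for this saddle point? What reaction energy belongs to each level? How far does each barrier stand from the geometry's own figure?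

What follows is electronic energy at B3LYP-D3(BJ)/def2-SVP in the gas phase wherever nothing else is named, with each barrier counted from the minimum at the reactant end of the path. I start at the geometry's own level, where the calculation finds a barrier in electronic energy above the minimum at the reactant end of the path at B3LYP-D3(BJ)/def2-SVP in the gas phase that comes to 21.1 kcal/mol. Now the other levels, one at a time. The first single point carries a barrier in electronic energy above the minimum at the reactant end of the path at B3LYP/6-31G(d)//B3LYP-D3(BJ)/def2-SVP in the gas phase that comes to 21.8 kcal/mol. The second carries a barrier in electronic energy above the minimum at the reactant end of the path at B3LYP-D3(BJ)/6-31G(d)//B3LYP-D3(BJ)/def2-SVP in the gas phase that comes to 21.0 kcal/mol. The third carries a barrier in electronic energy above the minimum at the reactant end of the path at M06-2X/6-31G(d)//B3LYP-D3(BJ)/def2-SVP in the gas phase that comes to 26.0 kcal/mol.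

Now the two ends of the path, in the same order. The geometry's own level yields a reaction energy of -17.1 kcal/mol in electronic energy between the minima at the two ends of the path at B3LYP-D3(BJ)/def2-SVP in the gas phase. The first single point brings a reaction energy of -14.3 kcal/mol in electronic energy between the minima at the two ends of the path at B3LYP/6-31G(d)//B3LYP-D3(BJ)/def2-SVP in the gas phase. The second brings a reaction energy of -15.8 kcal/mol in electronic energy between the minima at the two ends of the path at B3LYP-D3(BJ)/6-31G(d)//B3LYP-D3(BJ)/def2-SVP in the gas phase. The third brings a reaction energy of -14.9 kcal/mol in electronic energy between the minima at the two ends of the path at M06-2X/6-31G(d)//B3LYP-D3(BJ)/def2-SVP in the gas phase.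

I go back to the barriers and set each one against the geometry's own figure, keeping the order. In electronic energy in the gas phase, the change from B3LYP-D3(BJ)/def2-SVP to B3LYP/6-31G(d)//B3LYP-D3(BJ)/def2-SVP moves the barrier, counted from the minimum at the reactant end of the path, by 0.7 kcal/mol, which counts as about the same. Then the second single point: in electronic energy in the gas phase, the change from B3LYP-D3(BJ)/def2-SVP to B3LYP-D3(BJ)/6-31G(d)//B3LYP-D3(BJ)/def2-SVP moves the barrier, counted from the minimum at the reactant end of the path, by 0.1 kcal/mol, which counts as about the same. And the third: in electronic energy in the gas phase, the change from B3LYP-D3(BJ)/def2-SVP to M06-2X/6-31G(d)//B3LYP-D3(BJ)/def2-SVP raises the barrier, counted from the minimum at the reactant end of the path, by 4.9 kcal/mol.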